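Two four-membered rings are drawn, `C[Si](C)(C)[C@@H:9]1[C:1](=O)[CH:3]=[C:2]1C1CC1` and `C[Si](C)(C)[C@@H:9]1[C:1](=O)[CH:3]=[C:2]1C(F)F`. In both, C9 carries the trimethylsilyl group and one hydrogen, C1 carries the carbonyl oxygen, and C3 carries one hydrogen and is double-bonded to C2. The two differ at one place: C2 carries a cyclopropyl group in the cyclopropyl member and a difluoromethyl group in the difluoromethyl member.

Which bonds must change, and where does the varied group stand relative to them? C1-C9 breaks and the ring opens to `C[Si](C)(C)/[CH:9]=[C:2](/[CH:3]=[C:1]=O)C1CC1` and `C[Si](C)(C)/[CH:9]=[C:2](/[CH:3]=[C:1]=O)C(F)F`. In the same step C1-C3 rises to a double bond, C2-C9 rises to a double bond, and C3-C2 drops to a single bond. The varied group stands on C2, an atom with two of these changing bonds and a direct neighbour of C9, one end of the breaking bond.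

What should this group do to the barrier? The forecaster pictured cationic character building up at C2 during the cleavage of C1-C9. The cyclopropyl group should stabilize this polarized transition state through its bent bonds more than the closed reactant. The difluoromethyl group should destabilize the positive character at C2. The forecaster expected the cyclopropyl member to have the lower barrier and guessed a size for the gap between the two.

The level is ωB97M-V/def2-TZVP//B3LYP-D3(BJ)/def2-SVP in the gas phase and the energies are given in electronic energy, unless something else is named; a barrier is counted from the reactant at its lowest located minimum. On the order of the two members, the blind forecast that the cyclopropyl member would have the lower barrier holds: the barrier in electronic energy above the reactant at its lowest located minimum at ωB97M-V/def2-TZVP//B3LYP-D3(BJ)/def2-SVP in the gas phase for the difluoromethyl member, 29.3 kcal/mol, is higher than that for the cyclopropyl member, 27.5 kcal/mol. The blind forecast of 3.0 kcal/mol for the gap by which the cyclopropyl member would lie below the other, both barriers taken in electronic energy above the reactant at its lowest located minimum at ωB97M-V/def2-TZVP//B3LYP-D3(BJ)/def2-SVP in the gas phase, came out 1.2 kcal/mol too large, which counts as a hit. From one member to the other, the barrier in electronic energy above the reactant at its lowest located minimum at ωB97M-V/def2-TZVP//B3LYP-D3(BJ)/def2-SVP in the gas phase of the cyclopropyl member lies 1.8 kcal/mol below that of the difluoromethyl member.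

What does each transition state look like? Bond orders are Wiberg bond orders in the IAO basis, at B3LYP-D3(BJ)/def2-SVP. The bond to look at is the one with an end beside the varied group, C1-C9. The share of its change in bond order that C1-C9 has made at the transition state of the difluoromethyl member, 55%, and that at the transition state of the cyclopropyl member, 57%, are about the same.

Where does each saddle point stand between reactant and product? The transition state is central in both members.

Where does each member end, once the ring is open? The reaction energy in electronic energy between the separate, relaxed molecules of the two sides at ωB97M-V/def2-TZVP//B3LYP-D3(BJ)/def2-SVP in the gas phase for the cyclopropyl member, 2.9 kcal/mol, is higher than that for the difluoromethyl member, -1.5 kcal/mol.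

A second pair of barriers closes the comparison. One is a 25.1 kcal/mol barrier in electronic energy above the reactant at its lowest located minimum at B3LYP-D3(BJ)/def2-SVP in the gas phase for the cyclopropyl member. The other is a 26.1 kcal/mol barrier in electronic energy above the reactant at its lowest located minimum at B3LYP-D3(BJ)/def2-SVP in the gas phase for the difluoromethyl member.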